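`C[c:4]1[n:1][n:2][cH:11][n:7][n:5]1.[CH:6]#[CH:3]>>C[C@@:4]12[N:1]=[N:2][C@@H:11]([N:7]=[N:5]1)[CH:3]=[CH:6]2`

`C[c:4]1[n:1][n:2][cH:11][n:7][n:5]1.C[Si](C)(C)C[C:3]#[CH:6]>>C[Si](C)(C)C[C:3]1=[CH:6][C@@:4]2(C)[N:1]=[N:2][C@@H:11]1[N:7]=[N:5]2`

The two reactions drawn here belong to one class: read from left to right, each is a Diels-Alder reaction of an azine with an alkyne.

What stays the same in both reactions is the ring partner: a tetrazine, a six-membered ring of four nitrogens and two carbons, running round as C4, N1, N2, C11, N7, N5, with a methyl group on C4 and a hydrogen on C11. In both, the alkyne carbons C6 and C3 add across the two ring carbons: C4-C6 forms, C11-C3 forms, and no bond breaks as drawn. Within the ring, N1-N2 and N5-N7 each rise to a double bond, while C4-N1, C4-N5, N2-C11 and N7-C11 each drop to a single bond. C6-C3 is a triple bond in the alkyne and a double bond in the product. The hydrogen member uses acetylene itself, with a hydrogen on each of C3 and C6. The (trimethylsilyl)methyl member uses a terminal alkyne: C6 keeps its hydrogen, and on C3 a methylene links to a silicon bearing three methyl groups. That group is the one change, and it sits directly on C3, an end of the new C11-C3 bond. Each product is a bicycle with C4 and C11 as bridgeheads, linked by three two-atom bridges: N1-N2, N5-N7 and C6-C3.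

The barriers are given in electronic energy, in the gas phase; the zero of both barriers is the separated molecules; which barrier is the lower is said only for gaps over 1.0 kcal/mol; one set of geometries, from B3LYP-D3(BJ)/def2-SVP, serves both levels.

At B3LYP-D3(BJ)/def2-SVP the calculation gives 14.2 kcal/mol for the hydrogen member and 11.4 kcal/mol for the (trimethylsilyl)methyl member; between the two lies a gap of 2.8 kcal/mol, the (trimethylsilyl)methyl member being the lower.

At ωB97M-V/def2-TZVP one finds a barrier of 17.9 kcal/mol for the hydrogen member and of 16.6 kcal/mol for the (trimethylsilyl)methyl member; the gap is 1.3 kcal/mol, and the lower barrier is the (trimethylsilyl)methyl member's.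

The hydrogen member's barrier moves by +3.7 kcal/mol from B3LYP-D3(BJ)/def2-SVP to ωB97M-V/def2-TZVP, the (trimethylsilyl)methyl member's by +5.2 kcal/mol; the (trimethylsilyl)methyl member's barrier less the hydrogen member's makes a gap of -2.8 kcal/mol before the change and of -1.3 kcal/mol after, a move of 1.5 kcal/mol.

Among 100 counted pairs that 84 reactions of the class form, the median size of a barrier's move is 4.1 kcal/mol, that of a gap's move 0.5 kcal/mol; 1.2 kcal/mol or less is the move of eight gaps in ten; where the gap is called at B3LYP-D3(BJ)/def2-SVP, in 46 pairs, the order holds at ωB97M-V/def2-TZVP in 39, turns in none and is too close to call in 7; this pair is one of those counted.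

Where a further pair of the class comes in, the estimate of the gap at ωB97M-V/def2-TZVP is the gap at B3LYP-D3(BJ)/def2-SVP, to within 1.2 kcal/mol in eight cases of ten; against a gap's 0.5 kcal/mol, a barrier's own median move is 4.1 kcal/mol: twice as much or more; what is counted is what the change of level does to a pair's gap, not the error of either level.

Worked on this pair: a move of 1.5 kcal/mol, beyond the allowance of 1.2 kcal/mol; the pair's order holds: the (trimethylsilyl)methyl member has the lower barrier at B3LYP-D3(BJ)/def2-SVP and at ωB97M-V/def2-TZVP.

How often such an estimate holds was counted on some computed cases of the class; for further cases it may hold less often.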